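`COC(OC)[CH2:2][CH2:3][S@:6](C)=[O:4]>>COC(OC)[CH:2]=[CH2:3].C[S:6][OH:4]`

`COc1ccccc1[CH2:2][CH2:3][S@@:6](C)=[O:4]>>COc1ccccc1[CH:2]=[CH2:3].C[S:6][OH:4]`

Taken from left to right as drawn, the one reaction is a sulfoxide syn elimination and so is the other.

Both reactions begin with one molecule built on the same two-carbon link: C2 carries the hydrogen H2, and C3 is bonded to S6, the sulfur of a methyl sulfoxide whose oxygen is O4. That single molecule is all that stands on the left-hand side of each reaction. The right-hand side holds two molecules: an alkene with its double bond between C2 and C3, and a small sulfur compound in which the methyl group, S6, O4 and H2 are joined in a row. H2-O4 forms, C2-C3 rises to a double bond, and S6-O4 drops to a single bond. H2-C2 breaks, and C3-S6 breaks. The one group that is changed stands on C2. In the dimethoxymethyl member it is a carbon bearing two methoxy groups; in the 2-methoxyphenyl member it is a benzene ring with a methoxy group on the ring carbon next to the point of attachment. On the left-hand side the group sits directly on C2, an atom whose bonds change, next to C3 and one atom further from S6. On the right-hand side it stays on C2, at one end of the alkene double bond, and the sulfur compound does not carry it.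

Reaction energies are ranked with their signs, the more negative being the lower, and not ranked at 1.0 kcal/mol or less apart; the same structures, optimised at B3LYP-D3(BJ)/def2-SVP, are used for both kinds of energy, and the harmonic frequencies come from that level; a reaction energy is, for both members, the difference between the separate, relaxed molecules of the two sides, left-hand side subtracted from right-hand side; neither the level nor the medium changes: each number is a reaction energy at B3LYP-D3(BJ)/def2-SVP in the gas phase; in the free energies the temperature is 298.15 K and each molecule is an ideal gas at 1 atm; one molecule ends as two in both reactions: translation and rotation are gained at the cost of vibration, a gain of entropy that the free energy counts and the electronic energy does not.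

The dimethoxymethyl member's reaction energy in electronic energy amounts to 14.9 kcal/mol, the 2-methoxyphenyl member's to 12.2 kcal/mol, so that the 2-methoxyphenyl member lies 2.7 kcal/mol lower.

In free energy the dimethoxymethyl member shows a reaction energy of -1.1 kcal/mol, the 2-methoxyphenyl member one of -3.5 kcal/mol, so that the 2-methoxyphenyl member lies 2.4 kcal/mol lower.

The 2-methoxyphenyl member's reaction energy less the dimethoxymethyl member's equals the energy of an exchange on paper, in which the 2-methoxyphenyl member's reaction runs forwards and the dimethoxymethyl member's backwards.

From electronic energy to free energy, -16.0 kcal/mol is the shift of the dimethoxymethyl member's reaction energy and -15.7 kcal/mol that of the 2-methoxyphenyl member's; that takes the difference from -2.7 kcal/mol to -2.4 kcal/mol: a change of 0.3 kcal/mol.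

In this class, where 74 pairs of 69 reactions are counted, by size, reaction energies shift by 15.5 kcal/mol in the median and differences change by 0.8 kcal/mol; eight in ten differences change by no more than 1.5 kcal/mol; a lower member can be named in electronic energy in 47 pairs: in free energy the same member is lower in 40, the other in none, and the call is too close in 7; this pair was itself counted.

Given a further pair from this class, carry the difference in electronic energy over unchanged; eight times out of ten the difference in free energy lies within 1.5 kcal/mol of that; of the 47 ranked pairs the ranking survives in 40; single reaction energies are shifted at least twice as much, 15.5 kcal/mol against 0.8 kcal/mol in the median; whether the harmonic treatment is right in itself, these counts do not say.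

The rule, applied to this pair, misses by 0.3 kcal/mol, within the 1.5 kcal/mol allowed; the ranking is the same both times: the 2-methoxyphenyl member lies lower in electronic energy and in free energy.

How often such an estimate holds was counted on some computed cases of the class; for further cases it may hold less often.

A basis as small as def2-SVP describes oxidised sulfur poorly. The electronic reaction energies are better taken from ωB97M-V/def2-TZVP, which on the same geometries gives +20.6 kcal/mol for the dimethoxymethyl member and +20.0 kcal/mol for the 2-methoxyphenyl member. By those values the two reaction energies are too close to rank. In free energy, by the same corrections as above, they become +4.6 kcal/mol for the dimethoxymethyl member and +4.3 kcal/mol for the 2-methoxyphenyl member, so there the two reaction energies are too close to rank. In free energy each step is therefore uphill, not downhill.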